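A: On seeing `C1(N2[C@H](C[C:7]#[CH:8])CCCC2)CCN(CC1)S(=O)(=O)c1ccccc1.c1cc(ccc1F)C[N:6]=[N+:3]=[N-:5]>>N1([C@H](C[c:7]2[cH:8][n:6]([n:3][n:5]2)Cc2ccc(cc2)F)CCCC1)C1CCN(CC1)S(=O)(=O)c1ccccc1`, the forecaster thought the alkyne essentially unactivated. The forecaster saw the structures, the changing bonds, the method and what was asked, but no number.

B: What does the drawing itself say?

A: The drawing shows a cycloaddition of an azide to a terminal alkyne that gives the 1,4-triazole. C8-N6 forms and C7-N5 forms. C8 is the terminal alkyne carbon and C7 carries the methylene. N6 carries the fluorobenzyl carbon and N5 is the terminal azide nitrogen. The alkyne hangs by that methylene on a piperidine ring, whose nitrogen joins a second piperidine ring carrying the sulfonamide group. The product holds a five-membered triazole ring.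

B: What grounds did the forecaster give for that first thought?

A: It reasoned that the alkyne had only a saturated methylene on it, with no electron-withdrawing group to lower its acceptor orbital. It judged the sulfonamide and the amine nitrogen too remote to matter electronically, apart from a weak inductive effect. The forecaster expected the methylene to insulate the fluorobenzyl group in the same manner.

B: And the barrier?

A: The forecaster expected it to resemble the barrier of a simple alkyl azide with a simple alkyl alkyne. It reasoned that the cost would lie in bending the azide and the alkyne. It argued that contact between the benzyl ring and the substrate should lower the barrier slightly.

B: What about the forming bonds?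

A: The forecaster expected C8-N6 to be the more advanced and the shorter of the pair. It reasoned that C8 was unhindered and that N6 would carry the larger coefficient in the azide donor orbital. It expected C7-N5 at the alkyl-bearing carbon to be the less advanced and the longer.

B: So what does the calculation give for the barrier?

A: Gas-phase electronic energy is meant, counted from the separate molecules. OrbMol v2 (a neural network potential) produced both energies and geometries. The potential was built to copy ωB97M-V with def2-TZVPD. A small network taught on like steps at the potential's target DFT level corrected geometries and energies alike. The computed step has an activation barrier of 15.4 kcal/mol. The blind guess of 19.0 kcal/mol for the barrier came out 3.6 kcal/mol too high. One initial conformer stands behind the barrier.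

B: And between the two sides?

A: This step carries a -81.3 kcal/mol reaction energy, between the separate, relaxed molecules of both sides.

B: What of the bonds themselves at the saddle point?

A: Bond orders (Wiberg) and charges were computed with GFN2-xTB. The forming bonds show C8-N6 with a bond order of 0.24 at the transition state and C7-N5 with a bond order of 0.27. Next to them, the computed structure shows C8-C7 with a bond order of 2.57, N6-N3 with a bond order of 1.48 and N3-N5 with a bond order of 2.03.

B: Has charge moved between the partners?

A: The substrate has given up electron density at the saddle point, and the fluorobenzyl azide has taken up electron density at the saddle point.

B: What do the new bonds measure in the finished ring?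

A: The calculation yields a C8-N6 separation of 1.35 Å in the path's last minimum and C7-N5 measuring 1.36 Å at the end of the path.

B: And at the transition state?

A: There the computed geometry shows a C8-N6 length of 2.17 Å in the transition state. The guess of 2.05 Å for C8-N6 came out 0.12 Å too short. Beside it stands C7-N5 measuring 2.12 Å at the saddle. The forecast of 2.22 Å for C7-N5 proved 0.10 Å too long.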